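Here is the step, and your job is to say which bonds have to be made and which broken between the labelled atoms: `CC(=O)Oc1ccc[c:1](-[c:4]2[n:9][o:2][c:8](=O)[o:7]2)c1>>CC(=O)Oc1ccc[c:1]([N:9]=[C:4]=[O:7])c1.O=[C:8]=[O:2]`. As drawn, from left to right, this step is a loss of carbon dioxide from a dioxazolone to an isocyanate (the Lossen type). What do you make, and what do you break? One bond forms, C1-N9, and three break: C1-C4, N9-O2 and C8-O7. What is the molecule on the left? It is a dioxazolone carrying a benzene ring, and the dioxazolone is a five-membered ring of two carbons, two oxygens and one nitrogen. Read round its atoms and you meet C4, N9, O2, C8 and O7, with O7 closing back onto C4. C4 holds the benzene ring through C1, and C8 holds a carbonyl oxygen outside the ring. On the benzene ring you also find an acetoxy group, on the carbon meta to C1. Now the right side: what are the two molecules there? One is the aryl isocyanate, the other carbon dioxide. C1 passes from C4 to N9, and in the isocyanate the benzene ring holds the chain N9, C4, O7, with O7 at its end. How many neighbours does C4 have there? Two, N9 and O7; on the left it had three. C4-O7 rises to a double bond. And carbon dioxide? It is C8 with O2 and the carbonyl oxygen, and O2-C8 rises to a double bond. Both levels are run on one set of geometries, from B3LYP-D3(BJ)/def2-SVP; electronic energies in the gas phase are used throughout; by reaction energy is meant the difference between the separate, relaxed molecules of the two sides. From M06-2X/def2-TZVP to ωB97M-V/def2-TZVP this step's reaction energy goes from -40.0 kcal/mol to -38.6 kcal/mol; the shift is +1.4 kcal/mol. For this class (256 counted steps), the median shift is +1.6 kcal/mol, with eight of ten between +1.4 kcal/mol and +1.9 kcal/mol; this step is among those counted and lies at the lower end of that span. Given a further step of the class, the estimate of the reaction energy at ωB97M-V/def2-TZVP is the value at M06-2X/def2-TZVP plus 1.6 kcal/mol, give or take 0.3 kcal/mol, as far as that span reaches from the median; that margin is on the change of level alone. Applied to this step, the rule turns -40.0 kcal/mol into -38.4 kcal/mol (plus 1.6 kcal/mol), where ωB97M-V/def2-TZVP gives -38.6 kcal/mol; the two values lie 0.2 kcal/mol apart, inside the margin.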